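`CCOC(=O)C[C:4](=[O:2])[CH2:8][SiH3:3]>>CCOC(=O)C[C:4]([O:2][SiH3:3])=[CH2:8]`

`CN(C)C(=O)C[C:4](=[O:2])[CH2:8][SiH3:3]>>CN(C)C(=O)C[C:4]([O:2][SiH3:3])=[CH2:8]`

Read from left to right, both reactions drawn here are of one class: each is a 1,3-shift of a silyl group from carbon to oxygen.

Both reactions share one reacting core: a ketone whose carbonyl carbon C4 bears the oxygen O2 and the methylene carbon C8, with the silyl silicon Si3 bonded to C8. In both, the Si3-O2 bond forms and the Si3-C8 bond breaks. C8-C4 rises to a double bond, and C4-O2 drops to a single bond. On its other side C4 carries an unlabelled methylene carbon, and this carbon carries the one group that differs. In the ethoxycarbonyl member it is an ester group, whose carbonyl carbon bears an ethoxy oxygen; in the dimethylcarbamoyl member it is an amide group, whose carbonyl carbon bears a nitrogen with two methyl groups. This group stands on no atom that gains or loses a bond and on no neighbour of one: the unlabelled methylene carbon lies between it and C4. Each product is a silyl enol ether in which C4 carries the terminal methylene C8 through a double bond and O2 links C4 to Si3. The varied group and its methylene carbon stand in each product as in the reactant.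

Either member's barrier starts from the reactant at its lowest located minimum; no structure is optimised anew for either level: the geometries are those of B3LYP-D3(BJ)/def2-SVP; all barriers here are electronic energies in the gas phase; which barrier is the lower is said only for gaps over 1.0 kcal/mol. At B3LYP-D3(BJ)/def2-SVP one finds a barrier of 33.0 kcal/mol for the ethoxycarbonyl member and of 33.7 kcal/mol for the dimethylcarbamoyl member; with 0.7 kcal/mol between the two, the barriers are too close to call. The barriers at ωB97M-V/def2-TZVP are 29.1 kcal/mol for the ethoxycarbonyl member and 30.3 kcal/mol for the dimethylcarbamoyl member: the ethoxycarbonyl member has the lower barrier, by 1.2 kcal/mol. Going from B3LYP-D3(BJ)/def2-SVP to ωB97M-V/def2-TZVP, the barrier of the ethoxycarbonyl member moves by -3.9 kcal/mol, that of the dimethylcarbamoyl member by -3.4 kcal/mol; taken as the dimethylcarbamoyl member's barrier less the ethoxycarbonyl member's, the gap is +0.7 kcal/mol at B3LYP-D3(BJ)/def2-SVP and +1.2 kcal/mol at ωB97M-V/def2-TZVP, a move of 0.5 kcal/mol. With 196 pairs of 185 reactions of this class counted, by size, the median move is 3.4 kcal/mol for a barrier and 0.4 kcal/mol for a gap, and eight gaps of ten move by 0.8 kcal/mol or less; taken over the 127 pairs whose gap is called at B3LYP-D3(BJ)/def2-SVP: the same order at ωB97M-V/def2-TZVP in 117, the other order in none, too close to call in 10; this pair is among those counted. If a further pair of this class is in question, what the gap is at B3LYP-D3(BJ)/def2-SVP serves as the estimate at ωB97M-V/def2-TZVP, and eight of ten stay within 0.8 kcal/mol of that; a single barrier is another matter: its median move, 3.4 kcal/mol, is at least twice the gap's, 0.4 kcal/mol; what is counted is what the change of level does to a pair's gap, not the error of either level. This pair's own move of the gap, 0.5 kcal/mol, lies within the 0.8 kcal/mol that covers eight cases of ten; at B3LYP-D3(BJ)/def2-SVP the two are too close to call; at ωB97M-V/def2-TZVP the ethoxycarbonyl member has the lower barrier.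

How often such an estimate holds was counted on some computed cases of the class; for further cases it may hold less often.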